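A: In `CO/[C:5](N)=[C:9](\[NH2:1])[CH:7](C)C>>CO[C:5](N)([C-:9]=[NH2+:1])[CH:7](C)C` one bond has to be made, C7-C5, and one has to be broken, C7-C9.

B: What do those two labels mean for the groups?

A: C7 is the central carbon of the isopropyl group. In the reactant it is bonded to C9, and C9 also carries the amino nitrogen N1. C5 carries the methoxy group and a second amino group, and a double bond joins C5 to C9. In the product C7 is bonded to C5, so the isopropyl group has moved across to the neighbouring carbon.

B: And the other two bonds at C9?

A: C9-C5 drops to a single bond and C9-N1 rises to a double bond. As drawn, the product has a formal negative charge on C9 and a formal positive charge on N1. C5 ends up with four neighbours: the methoxy oxygen, the amino nitrogen, C7 and C9.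

B: So C7 has to pass between two adjacent carbons. What shape does the transition state have?

A: Three of the four labelled atoms form a ring there, and a bond that changes lies outside it. The ring atoms are C5, C7 and C9, and C9-N1 is the bond outside.

B: That leaves the open questions. Where on the path does the transition state lie? Where does each of C7-C5 and C7-C9 reach half of its change? Does the path run in one stage or in several? And how high is the barrier?

A: Two conventions before we walk the path. Energies are given in electronic energy at B3LYP-D3(BJ)/def2-SVP in the gas phase, unless something else is named, and a barrier is counted from the minimum at the reactant end of the path. Also, by bond order is meant the Wiberg bond order in the IAO basis.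

B: Take a point at the start of the stretch. Where does C7 stand between C5 and C9?

A: At 1% of the stretch of the path in which the bonds change the electronic energy at B3LYP-D3(BJ)/def2-SVP in the gas phase is 40.1 kcal/mol above the minimum at the reactant end of the path, with C7-C5 at 2.31 Å (bond order 0.04), C7-C9 at 1.58 Å (0.92).

B: Stay with the same two contacts of C7 and move along the path. What do they show next?

A: At 50% of that stretch the energy is 64.3 kcal/mol, with C7-C5 at 2.14 Å (bond order 0.33), C7-C9 at 2.06 Å (0.43). The point at 50% of that stretch is not the path's end: its energy stands 27.9 kcal/mol above the minimum at the product end of the path. The step has a reaction energy in electronic energy between the minima at the two ends of the path at B3LYP-D3(BJ)/def2-SVP in the gas phase that comes to 36.4 kcal/mol.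

B: Where does the transition state lie?

A: The transition state lies at 55% of the stretch of the path in which the bonds change, and judged by how far the bond changes have come, the transition state is central.

B: Where does each of the two bonds reach half of its change?

A: C7-C5 reaches half of its change at 61% of the stretch of the path in which the bonds change, and C7-C9 reaches half of its change at 46% of that stretch.

B: And the profile as a whole?

A: The path runs in one stage.

B: How high is the saddle point?

A: The calculation gives the climb as a barrier of 64.7 kcal/mol in electronic energy above the minimum at the reactant end of the path at B3LYP-D3(BJ)/def2-SVP in the gas phase. Beside it stands a barrier of 64.9 kcal/mol in electronic energy above the minimum at the reactant end of the path at ωB97M-V/def2-TZVP//B3LYP-D3(BJ)/def2-SVP in the gas phase.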